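`C[N:9]([NH:5]N)[CH2:4][CH:7]=O`

The bonds to be made and broken, N5-C7 on the one side, C4-C7 and N9-N5 on the other, all stand in one drawn reaction: `C[N:9]([NH:5]N)[CH2:4][CH:7]=O>>C[N:9]=[CH2:4].N[NH:5][CH:7]=O`. The steps of its class are taken from two public data sets and computed anew: those in which the same pattern of bonds between the same elements forms, breaks and changes in order.

So what are you looking at on the left? The reactant `C[N:9]([CH2:4][CH:7]=O)[NH:5]N` is an open chain with an aldehyde group at one end. Start at N9, the tertiary nitrogen. It carries three partners: a methyl group, the methylene carbon C4 and the nitrogen N5. Now walk out along the nitrogens. N5 bears one hydrogen and a terminal amino group, so you have three nitrogen atoms in a row, with N9 at one end of that row. Walk the other way from N9 and you reach C4, which bears two hydrogens and links N9 to C7. And what sits at C7? It is the aldehyde carbon, with its own hydrogen and its double bond to oxygen.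

What has to change between those atoms? N9-N5 breaks, so the nitrogen row is cut. C4-C7 breaks, so the aldehyde carbon is cut away from the methylene carbon. N5-C7 is the new bond, and C4-N9 rises to a double bond. How many atoms take part? Four: N9, N5, C7 and C4, and at the saddle point they form a ring of four atoms. No hydrogen changes its place, and the carbon-oxygen double bond stays as drawn.

What comes out? One molecule becomes two: the imine `[CH2:4]=[N:9]C`, with C4 as its methylene end, and `N[NH:5][CH:7]=O`, where N5 now bears the formyl carbon C7.

The geometries come from B3LYP-D3(BJ)/def2-SVP; the barriers, electronic energies in the gas phase, count from the minimum at the reactant end of the path. From B3LYP/def2-SVP to B3LYP-D3(BJ)/def2-SVP this step's barrier goes from 51.0 kcal/mol to 50.1 kcal/mol: by -0.9 kcal/mol. Eight of ten of the 48 steps of its class computed alike show a move between -1.4 kcal/mol and 0.0 kcal/mol, with a median of -0.7 kcal/mol: this step lies inside that span. For a next step of this class computed alike: add the class's median to the barrier at B3LYP/def2-SVP and allow for 0.7 kcal/mol: in eight of ten or more of these steps the sum lay that near the barrier at B3LYP-D3(BJ)/def2-SVP. This step's own sum, 50.3 kcal/mol, misses its barrier at B3LYP-D3(BJ)/def2-SVP by 0.2 kcal/mol: within the allowance; taken as it is, the barrier at B3LYP/def2-SVP misses that at B3LYP-D3(BJ)/def2-SVP by 0.9 kcal/mol; this step is itself among the 48 steps counted.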